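`C[C:4]1=[C:6](c2ccc(C(F)(F)F)cc2)[CH2:9][C:7](=O)[O:3][CH2:1]1>>C[C:4]([C:6](c1ccc(C(F)(F)F)cc1)=[CH2:9])=[CH2:1].O=[C:7]=[O:3]`

`C[C:4]1=[C:6](F)[CH2:9][C:7](=O)[O:3][CH2:1]1>>C[C:4]([C:6](F)=[CH2:9])=[CH2:1].O=[C:7]=[O:3]`

Taken from left to right as drawn, the one reaction is a retro-hetero-Diels-Alder loss of carbon dioxide from a 3,6-dihydro-2-pyranone to a diene and so is the other.

In the 4-(trifluoromethyl)phenyl member and the fluoro member alike, the left-hand side is one molecule, built on a six-membered ring with one oxygen atom in it. In that ring O3 is bonded to C1 and to C7; C7 carries the carbonyl oxygen and is bonded to C9; C9 is bonded to C6, C6 by a double bond to C4, and C4 to C1, with a methyl group on C4. The right-hand side holds two molecules in each member: carbon dioxide, made of C7, O3 and the carbonyl oxygen, and a diene with the carbon chain C1, C4, C6, C9.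

Two bonds of the ring are gone: C9-C7 breaks and C1-O3 breaks. On the right-hand side C9-C6 rises to a double bond, C4-C1 rises to a double bond and O3-C7 rises to a double bond. C6-C4 drops to a single bond.

The one group that changes is the group on C6, an atom whose bonds change. The 4-(trifluoromethyl)phenyl member has a phenyl ring attached to C6 through one ring carbon, with the trifluoromethyl group on the opposite carbon of that ring. The fluoro member has a fluorine atom on C6. On the left-hand side the group stands on a carbon of the ring double bond, and on the right-hand side on an inner carbon of the diene.

The structures of reactants and products were optimised once, at B3LYP-D3(BJ)/def2-SVP, and both levels use them; reaction energies are ranked with their signs, the more negative being the lower, and not ranked at 1.0 kcal/mol or less apart; both reaction energies are defined alike: the difference between the separate, relaxed molecules of the two sides, with the left-hand side subtracted; only the level changes; the reaction energies stay electronic and in the gas phase.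

For the reaction energy at M06-2X/def2-TZVP the calculation returns 2.6 kcal/mol for the 4-(trifluoromethyl)phenyl member and 0.7 kcal/mol for the fluoro member; the difference comes to 1.9 kcal/mol, and the lower value belongs to the fluoro member.

At ωB97M-V/def2-TZVP the 4-(trifluoromethyl)phenyl member shows a reaction energy of 2.5 kcal/mol, the fluoro member one of 0.7 kcal/mol; the two differ by 1.8 kcal/mol, with the fluoro member the lower.

Run the fluoro member's reaction forwards and the 4-(trifluoromethyl)phenyl member's backwards, on paper: the energy of that exchange is the fluoro member's reaction energy less the 4-(trifluoromethyl)phenyl member's.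

The shifts from M06-2X/def2-TZVP to ωB97M-V/def2-TZVP are -0.1 kcal/mol (the 4-(trifluoromethyl)phenyl member) and 0.0 kcal/mol (the fluoro member); the difference reads -1.9 kcal/mol at M06-2X/def2-TZVP and -1.8 kcal/mol at ωB97M-V/def2-TZVP and so changes by 0.1 kcal/mol.

For 387 pairs from 306 reactions of the class, signs aside, the median is 0.3 kcal/mol for a reaction energy's shift and 0.3 kcal/mol for a difference's change, and 0.6 kcal/mol bounds the change in eight pairs out of ten; 272 pairs can be ranked at M06-2X/def2-TZVP, and at ωB97M-V/def2-TZVP the ranking is unchanged in 255, reversed in none and lost, as too close, in 17; this pair was itself counted.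

For a pair of the class that was not counted, take the difference as it stands at M06-2X/def2-TZVP and use that value at ωB97M-V/def2-TZVP: eight pairs out of ten stay within 0.6 kcal/mol; the lower member stays the lower in 255 of 272 pairs that can be ranked; in this class one reaction energy alone shifts no more than a difference changes: 0.3 kcal/mol against 0.3 kcal/mol in the median; the counts compare one setting with the other and give no verdict on either level.

Held against that rule, this pair's difference changes by 0.1 kcal/mol, within the rule's 0.6 kcal/mol; at M06-2X/def2-TZVP as at ωB97M-V/def2-TZVP, the lower reaction energy belongs to the fluoro member.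

How often such an estimate holds was counted on some computed cases of the class; for further cases it may hold less often.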